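Bonds to make and break in `C[C@:7]1(C2OCCO2)[CH2:2][O:6][C:4]1=O>>C[C:7](C1OCCO1)=[C:4]=O.[CH2:2]=[O:6]`: C7-C2 and O6-C4 break, and C7-C4 and C2-O6 each rise to a double bond. The step drawn here, read from left to right, is a [2+2] cycloreversion of a beta-lactone to a ketene and a carbonyl compound.

Reading the reactant: the four-membered ring runs C7, C2, O6, C4 and back to C7, so all four ring bonds are on my list. No new connection appears between atoms that start apart. All species as drawn are neutral, with no formal charges.

C7 is the quaternary ring carbon. Beyond its two ring bonds it carries a methyl group and a five-membered cyclic acetal, attached through the acetal carbon, which stands between the two oxygens of that second ring. C7 also holds the one stereo mark in the reactant. C2 is a methylene with two hydrogens, lying between C7 and O6. O6 is the ring oxygen, linking C2 to C4. C4 is the carbonyl carbon, and its exocyclic oxygen carries no label and stays on C4 in the drawing. The methyl group and the acetal ring have no bond on the list of changes.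

New on the right are two separate molecules. `C[C:7](=[C:4]=O)C1OCCO1` is the ketene: C7 now bears the methyl group, the acetal ring and a double bond to C4, with its stereo mark gone, and C4 bears two double bonds, one to C7 and one to its oxygen. `[CH2:2]=[O:6]` is formaldehyde: C2 has its two hydrogens and a double bond to O6.

The geometries come from B3LYP-D3(BJ)/def2-SVP; the barriers, electronic energies in the gas phase, count from the reactant at its lowest located minimum. This step's barrier reads 59.9 kcal/mol at B3LYP/def2-SVP and 59.8 kcal/mol at B3LYP-D3(BJ)/def2-SVP, a move by -0.1 kcal/mol. Its class, 161 steps computed alike, has a median of -0.6 kcal/mol for that change, with eight of ten from -1.1 kcal/mol to 0.0 kcal/mol: this step lies inside that span. In eight of ten or more of these steps the class's median, added to the barrier at B3LYP/def2-SVP, gave the barrier at B3LYP-D3(BJ)/def2-SVP to within 0.6 kcal/mol: on a next step of the class computed alike allow for that much. Tried on this step: 59.3 kcal/mol expected, 59.8 kcal/mol found at B3LYP-D3(BJ)/def2-SVP: off by 0.5 kcal/mol, inside the allowance.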